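`N#C[C:2]1=[C:3](c2ccccc2Cl)[C@H:7]2O[C@@H:1]1[CH:8]=[CH:9]2`

Groups first, read straight off the drawing. C2 carries a cyano group and C3 carries an ortho-chlorophenyl group, with the chlorine on the ring carbon next to the one bonded to C3. These two atoms are joined by a double bond, and each has exactly one substituent outside the bicycle. C1 and C7 are the two bridgeheads: each bears one hydrogen and each is bonded to the bridging oxygen. C8 and C9 are joined by another double bond and bear one hydrogen apiece, with nothing else on them. So one alkene bridge of the skeleton is substituted at both ends and the other is bare.

The step as drawn is `N#C[C:2]1=[C:3](c2ccccc2Cl)[C@H:7]2O[C@@H:1]1[CH:8]=[CH:9]2>>N#C[C:2]#[C:3]c1ccccc1Cl.o1[cH:7][cH:9][cH:8][cH:1]1`. On the right stand the alkyne `N#CC#Cc1ccccc1Cl` and the furan `c1ccoc1`. As drawn, from left to right, this step is a retro-Diels-Alder loss of an alkyne from a 7-oxanorbornadiene to a furan.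

Now follow the labels through. C1 is bonded to C2, C8 and the oxygen, and C7 is bonded to C3, C9 and the oxygen. Two bonds break in this step: C7-C3 and C1-C2. These are the two links between the bridgeheads and the substituted carbons, and with both cut, the C2-C3 unit leaves with its cyano and aryl groups. No new connection between atoms is drawn anywhere in the scheme.

The remaining changes are changes of bond order. C2-C3 goes from double to triple and becomes the alkyne, with the cyano group still on C2 and the aryl group still on C3. C7-C9 and C8-C1 gain double-bond character, and C9-C8 drops to a single bond, as the Kekulé form of the furan shows. The oxygen stays bonded to C1 and C7 throughout and closes the furan ring through C1, C8, C9 and C7. C1 and C7 keep their hydrogens and end up as the furan carbons next to oxygen. The cyano group and the chlorine-bearing ring are spectators as drawn: none of their bonds changes. The two breaking bonds differ in what they end on: C1-C2 ends at the cyano-bearing carbon, C7-C3 at the aryl-bearing carbon.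

Energies are electronic, at B3LYP-D3(BJ)/def2-SVP in the gas phase, counted from the minimum at the reactant end of the path; how far a bond has come means the share made of its change in Wiberg bond order between the path's two ends. The step has a barrier of 32.6 kcal/mol and a reaction energy of +6.8 kcal/mol. At the saddle point C7-C3 measures 2.14 Å (bond order 0.39) and C1-C2 measures 2.12 Å (bond order 0.39). 59%: so far, on the mean, the two breaking bonds have come at the saddle point; over 181 steps of the class, computed alike, the median is 60%, and the middle eight tenths run from 59% to 63%: this step lies at the lower edge of that span, within a point of its end. Cut in two at their median reaction energy, +11.1 kcal/mol, these steps stand so: the less uphill half has its saddle points at a median of 60%, the other half at 61%: within a point of each other: in this class the two halves do not part; this step is of the less uphill half. Three classes, computed alike and ordered by their median reaction energies, each with that median and, behind it, the median of how far the bonds have come at its saddle points: a 1,3-dipolar cycloaddition of a diazo compound to an alkyne, 248 steps: -44.2 kcal/mol, 26%; a transfer of two hydrogens from formic acid to an imine, drawn as one step, 75 steps: -19.4 kcal/mol, 50%; this step's class, 181 steps: +11.1 kcal/mol, 60%. A next step of this step's class has 3 points to allow for around the class's median: eight of ten or more of its steps keep within that.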